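The ring in which the bonds change at the saddle point of `CC(C)/[CH:4]=[S+:3]/[O-:5].FC(F)(F)[C:8]#[C:2]C(F)(F)F>>CC(C)[C@@H:4]1[S:3][O:5][C:2](C(F)(F)F)=[C:8]1C(F)(F)F` holds five atoms: C4, S3, O5, C2 and C8. The step drawn here, read from left to right, is a 1,3-dipolar cycloaddition of a sulfine (a thiocarbonyl oxide) to an alkyne. The sulfine brings three of these atoms as a chain. C4 bears one hydrogen and an isopropyl group, and it is double-bonded to S3. S3 carries a formal positive charge and is joined by a single bond to O5, which carries a formal negative charge and has no other neighbour. The alkyne brings the remaining two atoms. C8 and C2 are joined by a triple bond, and each of them bears one trifluoromethyl group, so the alkyne has the same group at both ends and no hydrogen on either carbon. Two bonds form between the partners. C4-C8 joins the carbon end of the sulfine to one alkyne carbon, and O5-C2 joins its oxygen end to the other alkyne carbon. Within the sulfine, C4-S3 drops to a single bond. Within the alkyne, C8-C2 drops to a double bond. The product contains every atom of both reactants. New in it is a five-membered ring of three carbons, one sulfur and one oxygen, with no formal charge on any atom. S3 now bears C4 and O5 as its two neighbours, and O5 bears S3 and C2. C4 now bears its hydrogen, its isopropyl group, S3 and C8, and it is a stereocentre drawn with one defined configuration. C2 and C8 each bear a trifluoromethyl group on the ring double bond. In this class two molecules meet at the saddle point; level, geometries and harmonic frequencies: B3LYP-D3(BJ)/def2-SVP, gas phase; both barriers count from the separated molecules. Added here is the change in zero-point energy, the energy that a molecule's vibrations keep even at absolute zero. In electronic energy 2.0 kcal/mol, with zero-point energy 2.9 kcal/mol: this reaction's correction comes to +0.9 kcal/mol. 615 reactions counted for the class: a median correction of +1.0 kcal/mol, four in five between +0.7 kcal/mol and +1.3 kcal/mol. What to try on a further reaction of the class: add 1.0 kcal/mol, allow a margin of 0.3 kcal/mol; at least four cases in five stayed inside that. For this reaction the sum is 3.0 kcal/mol, the computed barrier 2.9 kcal/mol: a gap of 0.1 kcal/mol, inside the margin.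

How often such an estimate holds was counted on some computed cases of the class; for further cases it may hold less often.

The def2-SVP basis is too small for the bonds of oxidised sulfur. On the same geometries the more reliable ωB97M-V/def2-TZVP gives this step an electronic barrier of 12.7 kcal/mol.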